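`CCC(=O)/[CH:6]=[CH:7]/[CH2:3][CH2:1]/[CH:9]=[CH:8]/C`

The bond to be made is C8-C6 and the bond to be broken is C1-C3, in the reaction `CCC(=O)/[CH:6]=[CH:7]/[CH2:3][CH2:1]/[CH:9]=[CH:8]/C>>CCC(=O)[C@@H:6]([C@H:8](C)[CH:9]=[CH2:1])[CH:7]=[CH2:3]`. As drawn, from left to right, this step is a Cope rearrangement.

What is the starting molecule? It is an unbranched chain of ten carbon atoms with one ketone carbonyl, the third carbon from one end. An ethyl group stands on one side of that carbonyl and C6 on the other. Along the chain come C6 and C7, joined by a double bond, then the two methylene groups C3 and C1, then C9 and C8, joined by the second double bond. Both double bonds are drawn trans.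

What sits at the reacting atoms? C6 bears the propanoyl group and one hydrogen. C8 bears a methyl group and one hydrogen. C7 and C9 each bear one hydrogen, and C3 and C1 each bear two.

Which other bonds change? C7-C6 drops to a single bond, and C8-C9 drops to a single bond. C3-C7 rises to a double bond, and C9-C1 rises to a double bond. At the saddle point the reacting atoms C6, C7, C3, C1, C9 and C8 form a ring of six atoms, in a chair.

What is new in the product? The new C8-C6 bond makes the chain branched. C6 now bears the propanoyl group, one hydrogen and a vinyl group made of C7 and C3. C8 now bears the methyl group, one hydrogen and a vinyl group made of C9 and C1. C3 and C1 are methylene ends, and C6 and C8 are drawn as stereocentres.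

Both barriers are electronic energies in the gas phase, counted from the reactant at its lowest located minimum, on geometries from B3LYP-D3(BJ)/def2-SVP. At B3LYP/def2-SVP this step's barrier is 40.3 kcal/mol, at B3LYP-D3(BJ)/def2-SVP 34.2 kcal/mol: a move by -6.1 kcal/mol. Its class, 506 steps computed alike, has a median of -2.6 kcal/mol for that change, with eight of ten from -5.0 kcal/mol to -1.6 kcal/mol: this step lies under the lower end of that span. In eight of ten or more of these steps the class's median, added to the barrier at B3LYP/def2-SVP, gave the barrier at B3LYP-D3(BJ)/def2-SVP to within 2.4 kcal/mol: on a next step of the class computed alike allow for that much. On this step itself 40.3 kcal/mol with the median added gives 37.7 kcal/mol, 3.5 kcal/mol from the 34.2 kcal/mol at B3LYP-D3(BJ)/def2-SVP: outside that allowance.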